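`C1CC12[CH:3]=[CH:8][CH:1]=[CH:2]2.O=[N+]([O-])[CH:4]=[CH2:5]`

Notes for later, read straight off the drawing. A nitro group sits on C4, and C5 next to it is a bare methylene end. On the other partner, the spiro carbon of a cyclopropane ring sits next to both C2 and C3, so that one carbon flanks the two diene ends. The step as drawn: `C1CC12[CH:3]=[CH:8][CH:1]=[CH:2]2.O=[N+]([O-])[CH:4]=[CH2:5]>>O=[N+]([O-])[C@H:4]1[C@@H:2]2C3(CC3)[C@@H:3]([CH:8]=[CH:1]2)[CH2:5]1`.

As drawn, from left to right, this step is a Diels-Alder reaction.

The diene is `[CH:8]1=[CH:3]C2([CH:2]=[CH:1]1)CC2`: a ring of five carbons with the double bonds C3-C8 and C1-C2, joined by the single bond C8-C1, and the spiro carbon closing the ring between C2 and C3. Each of these four alkene carbons carries one hydrogen. The cyclopropane ring has three carbons, the spiro carbon and two methylene carbons. The partner is `[CH2:5]=[CH:4][N+](=O)[O-]`, nitroethylene, with its one carbon-carbon double bond between C4 and C5: C4 carries the nitro group and one hydrogen, C5 two hydrogens.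

Two bonds form: C3-C5 and C2-C4. The methylene end C5 pairs with C3, and the nitro-bearing C4 pairs with C2. C5-C4 drops to a single bond. C3-C8 and C1-C2 each drop to a single bond, and C8-C1 rises to a double bond. At the saddle point the reacting atoms form a ring of six atoms, and the transition state is endo. New in the product is a bicyclic skeleton: C2 and C3 are now bridged by the spiro carbon, by the alkene C8-C1, and by C4-C5, with the nitro group on C4 and the cyclopropane ring on the spiro bridge.

On geometries from B3LYP-D3(BJ)/def2-SVP throughout: electronic energies in the gas phase, with barriers from the separated molecules.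

+0.4 kcal/mol: by so much this step's barrier moves from M06-2X/def2-TZVP, 10.7 kcal/mol, to ωB97M-V/def2-TZVP, 11.1 kcal/mol.

In its class, 3,831 steps computed alike, the same change comes to +0.7 kcal/mol in the median and to between -0.2 kcal/mol and +1.2 kcal/mol in eight of ten: this step lies inside that span.

Add the class's median to a barrier at M06-2X/def2-TZVP: in eight of ten or more of these steps the sum lay within 0.9 kcal/mol of the barrier at ωB97M-V/def2-TZVP; on a next step of the class allow for as much.

This step's own sum, 11.4 kcal/mol, misses its barrier at ωB97M-V/def2-TZVP by 0.3 kcal/mol: within the allowance.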